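`O(c1c(OC)c(F)c(N(C[CH:9]=[CH2:8])C(=O)c2ccc3OC(C=Cc3c2OC)(C)C)[c:2]c1)C`

Bond to make: C8-C2, in `O(c1c(OC)c(F)c(N(C[CH:9]=[CH2:8])C(=O)c2ccc3OC(C=Cc3c2OC)(C)C)[c:2]c1)C>>O(c1c(c(c2[c:2](c1)[CH2:8][CH:9]CN2C(=O)c1c(OC)c2C=CC(Oc2cc1)(C)C)F)OC)C`. No bond is drawn as breaking. C8-C9 turns into a single bond. As drawn, the step is a six-membered ring closure by an aryl radical onto an allyl group.

Now the surroundings, read off the drawing. C2 is the radical carbon of the fluorinated ring. One of its neighbours carries hydrogen, and the other is the ring carbon bearing the amide nitrogen. That nitrogen holds the allyl group through its methylene, and also the carbonyl of the bicyclic half of the molecule. In the allyl group, C9 is the inner alkene carbon and C8 the terminal methylene. Fluorine sits on the other ring carbon beside the nitrogen-bearing one, and two methoxy groups stand on the next two ring carbons. On the right of the arrow, the radical carbon is C9.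

At the saddle point, how close are C8 and C2, and how much has C8-C9 stretched? The computation returns C8-C2 at 2.34 Å at the transition state and a C8-C9 distance of 1.34 Å at the saddle point. For comparison, the drawn double bond comes with C8-C9 at 1.32 Å at the reactant end. What do the same two bonds look like in the ring-closed structure? It has a C8-C2 separation of 1.51 Å in the path's last minimum and a C8-C9 distance of 1.49 Å at the path's end.

How high is the climb, and where does the step end? For the energies, barriers start from the starting minimum, as gas-phase electronic energy. A neural network potential named OrbMol v2 supplied both geometries and energies. The climb comes out as a 4.3 kcal/mol barrier. The step as a whole has a reaction energy that comes to -39.6 kcal/mol between the path's two minima. The path started from one starting conformer. The potential was fitted to ωB97M-V in def2-TZVPD.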